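The substrate `C#C[CH2:7][Br:2]` carries three things on the reacting carbon C7: the bromine Br2, a pair of hydrogen atoms, and the terminal alkyne group. The other partner is a bare anion, `[Br-:4]`. In the step `[Br-:4].C#C[CH2:7][Br:2]>>C#C[CH2:7][Br:4].[Br-:2]` the bond Br4-C7 forms and the bond C7-Br2 breaks. What leaves is the same element as what arrives, so the two sides of the equation are drawn with identical molecules.

From this identity the forecaster concluded that the reaction energy should vanish by symmetry. For the barrier, the forecaster reasoned that the triple bond next to C7 would overlap with the orbital developing at that carbon and spread the charge shared by the two bromine atoms. It reasoned that this should bring the barrier below that of a plain alkyl bromide. The forecaster thought that the slim, linear alkyne would leave the backside approach open. Against this, the forecaster argued that the continuum would stabilise the free anion better than the charge spread over two bromine atoms, so that the barrier should stay clear of a very small value.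

A convention is needed before any value is quoted: energies are given in electronic energy at ωB97M-V/def2-TZVP//B3LYP-D3(BJ)/ma-def2-SVP (with p functions on hydrogen) in a conductor-like polarizable continuum model of acetonitrile, unless something else is named, and a barrier is counted from the separated molecules; the geometries were optimised in that medium too. The saddle point then stands at a barrier of 18.4 kcal/mol in electronic energy above the separated molecules at ωB97M-V/def2-TZVP//B3LYP-D3(BJ)/ma-def2-SVP (with p functions on hydrogen) in a conductor-like polarizable continuum model of acetonitrile. On the height of this climb, the blind forecast of 12.0 kcal/mol for the barrier in electronic energy above the separated molecules at ωB97M-V/def2-TZVP//B3LYP-D3(BJ)/ma-def2-SVP (with p functions on hydrogen) in a conductor-like polarizable continuum model of acetonitrile came out 6.4 kcal/mol too low. The blind forecast of 0.0 kcal/mol for the reaction energy in electronic energy between the separate, relaxed molecules of the two sides at ωB97M-V/def2-TZVP//B3LYP-D3(BJ)/ma-def2-SVP (with p functions on hydrogen) in a conductor-like polarizable continuum model of acetonitrile came out exactly right, which counts as a hit.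

The same saddle point can be quoted in other kinds of energy. With vibrations included at their lowest level, going from electronic energy to electronic energy with zero-point energy at B3LYP-D3(BJ)/ma-def2-SVP (with p functions on hydrogen) in a conductor-like polarizable continuum model of acetonitrile moves the barrier, counted from the separated molecules, by 0.7 kcal/mol, which counts as about the same. For the thermal step that comes next, going from electronic energy to enthalpy at B3LYP-D3(BJ)/ma-def2-SVP (with p functions on hydrogen) in a conductor-like polarizable continuum model of acetonitrile moves the barrier, counted from the separated molecules, by 0.9 kcal/mol, which counts as about the same. The free energy is a different matter: going from electronic energy to free energy (harmonic, 1 atm) at B3LYP-D3(BJ)/ma-def2-SVP (with p functions on hydrogen) in a conductor-like polarizable continuum model of acetonitrile raises the barrier, counted from the separated molecules, by 6.4 kcal/mol. With the alternative handling of soft vibrations, going from electronic energy to free energy (low modes after Grimme, 1 atm) at B3LYP-D3(BJ)/ma-def2-SVP (with p functions on hydrogen) in a conductor-like polarizable continuum model of acetonitrile raises the barrier, counted from the separated molecules, by 6.6 kcal/mol. The standard state of a free energy for dissolved species is the reference concentration assigned to each solute, in place of the reference pressure of an ideal gas. Quoted for that reference, the calculation yields a barrier of 22.9 kcal/mol in free energy (harmonic, 1 M) above the separated molecules at ωB97M-V/def2-TZVP//B3LYP-D3(BJ)/ma-def2-SVP (with p functions on hydrogen) in a conductor-like polarizable continuum model of acetonitrile.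

There remains the question of where the count begins. For the other starting point, the optimised structures give a barrier of 20.9 kcal/mol in electronic energy above the complex of the two partners at ωB97M-V/def2-TZVP//B3LYP-D3(BJ)/ma-def2-SVP (with p functions on hydrogen) in a conductor-like polarizable continuum model of acetonitrile. At the level of the geometries, counted from the complex of the two partners the barrier in electronic energy at B3LYP-D3(BJ)/ma-def2-SVP (with p functions on hydrogen) in a conductor-like polarizable continuum model of acetonitrile is 1.9 kcal/mol higher than counted from the separated molecules. One caution: in a basis of this size each partner borrows the other's basis functions once the two are close, which lowers the complex and the transition state by a few kcal/mol against the separated molecules (basis-set superposition).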